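How high is the barrier for `COC(=O)[CH:9]=[N+:3]=[N-:5].Clc1cccc(C[C:8]#[CH:1])c1>>COC(=O)[C@@H:9]1[N:3]=[N:5][CH:1]=[C:8]1Cc1cccc(Cl)c1`, and what does its transition state look like?

The forecaster's first thought on seeing these structures was that the alkyne would carry no activating group. Let us set the structures out plainly before following that thought. As drawn, from left to right, this step is a 1,3-dipolar cycloaddition of a diazo compound to an alkyne. Partner A is `COC(=O)[CH:9]=[N+:3]=[N-:5]`, which bears N3, N5 and C9, and partner B is `[CH:1]#[C:8]Cc1cccc(Cl)c1`, which bears C1 and C8. C9 is the diazo carbon, and it bears the ester group and one hydrogen. C9 is bonded to N3, and N5 is the terminal nitrogen. In the alkyne, C1 is the terminal carbon with its hydrogen, while C8 is the internal carbon, joined to a methylene group that leads to the chlorinated benzene ring. As drawn, two bonds form, C9-C8 and N5-C1. The new ring holds five atoms: C9, N3, N5, C1 and C8. On the way there C9-N3 drops to a single bond, and C8-C1 drops from a triple to a double bond.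

Now back to the forecaster. It reasoned that the orbital gap between the two partners should be fairly large. It expected this gap to raise the barrier, and it thought that counting from the complex of the two partners would add to the climb. The forecaster argued that the ester on C9 and the benzyl group on C8 would get in the way of C9-C8. It expected C9-C8 to be the longer of the two partial bonds. It reasoned that the electrophilic N5 should reach the exposed end of the alkyne at C1 easily. The forecaster judged that both partial bonds would still be long beside their final values. It concluded that the transition state should lie in the central region.

We can now go through the calculation item by item: geometry, then bond orders, then energies. The optimised saddle point has C9-C8 measuring 2.26 Å at the transition state; the forecast of 2.35 Å for C9-C8 came out 0.09 Å too long, which counts as a hit. Turning to the bond at the terminal carbon, the same structure has N5-C1 measuring 2.19 Å. The forecast of 2.20 Å for N5-C1 came out 0.01 Å too long, which counts as a hit. For comparison, the ring ends up with C9-C8 measuring 1.51 Å at the product end of the path and N5-C1 measuring 1.42 Å. The saddle point has a single imaginary frequency of 490i cm-1. Of the stretching of the two forming bonds in the imaginary mode, C9-C8 makes up 58%, and of the stretching of the two forming bonds in the imaginary mode, N5-C1 makes up 42%. Along the path the bonds change in one stage.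

Bond orders are Wiberg bond orders in the IAO basis and charges are IAO charges, at B3LYP-D3(BJ)/def2-SVP. The new bonds are easy to set side by side: the bond order of C9-C8 at the transition state, 0.30, and that of N5-C1, 0.32, are about the same, and the pair has a synchronicity of 0.97 at the transition state. Inside the partners, the computed structure shows a bond order of 1.24 for C9-N3 at the transition state, a bond order of 2.52 for C8-C1 and a bond order of 2.30 for N3-N5. C9-C8 stands at 30% of its change in bond order, and N5-C1 stands at 29% of its change in bond order. On average the two forming bonds stand at 29% of their change in bond order. The blind forecast that the transition state would be central does not hold: the saddle point is early.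

That leaves the energies, and one convention applies to them: unless something else is named, an energy here is an electronic energy at ωB97X-D/def2-TZVP on geometries from B3LYP-D3(BJ)/def2-SVP in the gas phase and a barrier is counted from the complex of the two partners. Each partner pays a distortion cost on the way to the saddle point. The electronic distortion energy of partner B at B3LYP-D3(BJ)/def2-SVP in the gas phase, 11.8 kcal/mol, is smaller than that of partner A, 22.1 kcal/mol. The 22.1 kcal/mol of electronic energy to distort partner A, the 11.8 kcal/mol of electronic energy to distort partner B and the electronic interaction energy of -21.3 kcal/mol between them add up to the barrier of 12.6 kcal/mol in electronic energy above the separated molecules at B3LYP-D3(BJ)/def2-SVP in the gas phase. Beyond the saddle point lies a reaction energy of -40.2 kcal/mol in electronic energy between the minima at the two ends of the path at ωB97X-D/def2-TZVP//B3LYP-D3(BJ)/def2-SVP in the gas phase. For the question you opened with, the calculation gives a 27.9 kcal/mol barrier in electronic energy above the complex of the two partners at ωB97X-D/def2-TZVP//B3LYP-D3(BJ)/def2-SVP in the gas phase. The blind forecast of 22.5 kcal/mol for the barrier in electronic energy above the complex of the two partners at ωB97X-D/def2-TZVP//B3LYP-D3(BJ)/def2-SVP in the gas phase came out 5.4 kcal/mol too low.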